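What does the barrier of this step come to in two kinds of calculation, and what should I allow for on a next step of its class?

Let us begin with the groups that sit on and next to the reacting atoms, in the reaction as drawn: `[H]/[C-:1]=[N+:7](\N)C(N)=O.[CH4:4]>>NC(=O)[N:7](N)[CH2:1][CH3:4]`. A class means here the same pattern of bonds that form, break or change their order, between the same elements; its members are steps of two public data sets, computed anew.

One molecule is `[H]/[C-:1]=[N+:7](\N)C(N)=O`. Its carbon C1 bears a single hydrogen and a formal negative charge, and a drawn double bond joins it to N7, which carries the formal positive charge. N7 bears two further groups: an amino group and a carbamoyl group, whose carbon holds a doubly bonded oxygen and a second amino group. Both groups therefore sit on the neighbour of C1, and C1 itself bears only its hydrogen and N7. The atoms of these two groups carry no labels, and none of their bonds changes.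

The partner is methane, `[CH4:4]`. Its carbon C4 carries four hydrogens and no other group, and H4 is the hydrogen that takes part.

Four bonds change in the same step. C1-H4 forms, C1-C4 forms, C4-H4 breaks, and C1-N7 drops to a single bond. At the saddle point C1, C4 and H4 form a ring of three atoms, and C1-N7 lies outside that ring.

What is new in the product, `[CH3:4][CH2:1][N:7](N)C(N)=O`, is an ethyl group on N7: C1 now bears two hydrogens, the former H4 among them, together with the methyl carbon C4, and N7 has lost its formal charge while keeping its amino and carbamoyl groups.

Counted from the separated molecules: electronic energies, gas phase, geometries from B3LYP-D3(BJ)/def2-SVP throughout.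

The barrier of this step: 24.8 kcal/mol at B3LYP/def2-SVP; 21.3 kcal/mol at B3LYP-D3(BJ)/def2-SVP; the move, -3.5 kcal/mol.

Its class, 48 steps computed alike, has a median of -4.5 kcal/mol for that change, with eight of ten from -6.2 kcal/mol to -3.6 kcal/mol: this step lies over the upper end of that span.

In eight of ten or more of these steps the class's median, added to the barrier at B3LYP/def2-SVP, gave the barrier at B3LYP-D3(BJ)/def2-SVP to within 1.7 kcal/mol: on a next step of the class computed alike allow for that much.

For this step too the sum came within the allowance: 20.3 kcal/mol, 1.0 kcal/mol from its barrier at B3LYP-D3(BJ)/def2-SVP; that allowance is the span's longer side: a step can lie beyond the nearer end of the span and within the allowance; without the median added the miss is 3.5 kcal/mol; this step is itself among the 48 steps counted.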